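`C[Si](C)(C)[C:7]1=[CH:6][C@@H:3](C)[S:8](=O)(=O)[CH2:4]1`

Read off the drawing, the sulfur S8 carries two oxygens and is flanked by C3, which bears a methyl group and a hydrogen in a defined configuration, and by C4, a methylene carbon: `C[Si](C)(C)[C:7]1=[CH:6][C@@H:3](C)[S:8](=O)(=O)[CH2:4]1>>C[Si](C)(C)[C:7](/[CH:6]=[CH:3]/C)=[CH2:4].O=[S:8]=O`. As drawn, from left to right, this step is a cheletropic loss of sulfur dioxide from a 3-sulfolene to a diene. The reactant `C[C@@H:3]1[CH:6]=[C:7]([Si](C)(C)C)[CH2:4][S:8]1(=O)=O` is a cyclic sulfone with a ring of five atoms. Its one carbon-carbon double bond joins C6, which holds a hydrogen, to C7, which holds a trimethylsilyl group and is also bonded to C4. Two molecules stand on the product side. One is sulfur dioxide `O=[S:8]=O`, which is S8 with its two oxygens. The other is the open-chain diene `[CH2:4]=[C:7](/[CH:6]=[CH:3]/C)[Si](C)(C)C`, a chain of C4, C7, C6 and C3 with a methylene at the C4 end and the methyl group on C3 at the other end. The bonds C3-S8 and C4-S8 break. C3-C6 rises to a double bond, C7-C4 rises to a double bond, and C6-C7 drops to a single bond. The C3-C6 double bond is drawn trans, with the methyl group and C7 on opposite sides. C3 is a stereocentre in the reactant and none in the diene. All energies are electronic energies in the gas phase; by reaction energy is meant the difference between the separate, relaxed molecules of the two sides; one set of geometries, optimised at B3LYP-D3(BJ)/def2-SVP, serves both levels. This step's reaction energy is 11.1 kcal/mol at B3LYP-D3(BJ)/def2-SVP and 20.0 kcal/mol at ωB97M-V/def2-TZVP: the reaction energy shifts by +8.9 kcal/mol. Over 493 counted steps of this class, the shift has its median at +8.8 kcal/mol; +7.6 kcal/mol to +10.1 kcal/mol holds eight of ten; among those counted, this step lies inside that span. On a further step of the class, add 8.8 kcal/mol to the value at B3LYP-D3(BJ)/def2-SVP, and the result estimates that step's reaction energy at ωB97M-V/def2-TZVP, usually to within 1.3 kcal/mol (how far that span reaches from its median); the margin tells how well the one level can stand in for the other in this class, not how accurate either is. For this step the rule yields 11.1 kcal/mol plus 8.8 kcal/mol, that is 19.9 kcal/mol; at ωB97M-V/def2-TZVP the calculation gives 20.0 kcal/mol, a gap of 0.1 kcal/mol, inside the margin.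

How often such an estimate holds was counted on some computed cases of the class; for further cases it may hold less often.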